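I start with what is drawn. The reactant is `[H]/N=[CH:6]\[O:1][CH:7](CC)[NH:8]O`. C7 is a saturated carbon with an ethyl group, the oxygen O1 and the nitrogen N8 on it. N8 carries a hydroxyl group and a hydrogen. O1 bridges from C7 to C6. C6 bears a hydrogen and is double bonded to an unlabelled nitrogen.

The products are `CC[CH:7]=[O:1]` and `[H]/N=[CH:6]\[NH:8]O`. I compare the two sides. N8-C6 forms. O1-C6 breaks. C7-N8 breaks. C7-O1 rises to a double bond. So N8 changes its carbon, and O1 stays with C7 as a carbonyl oxygen. The reacting atoms C7, N8, C6 and O1 close a ring of four at the transition state.

What would one expect from this alone? The forecaster reasoned that a four-membered arrangement makes the step costly. It reasoned that a nitrogen should leave a saturated carbon poorly. It thought that the hydroxyl group on N8 would take something from the nitrogen's nucleophilicity. The forecaster judged C6 to be electrophilic enough to accept the lone pair of N8, and it expected that to bring the barrier below that of a fully synchronous shift. On the sequence, the forecaster expected N8 to attach to C6 first. It thought that C7-N8 would stretch only once the new bond was largely made. The forecaster reasoned that bond making followed by bond breaking within the same saddle region should put the transition state near the midpoint. It pictured the path as two stages through one transition state, an addition that would be followed by a fragmentation.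

Now I walk the path. I need conventions before any number. For the energies, barriers are counted from the minimum at the reactant end of the path; unless something else is named they are given in electronic energy, in the gas phase, at B3LYP-D3(BJ)/def2-SVP. For the bonds, the bond orders are of Wiberg's kind, in the IAO basis.

I look at the start of the stretch. Where do the three bonds of the ring stand there? In the calculation, at 1% of the stretch of the path in which the bonds change the electronic energy at B3LYP-D3(BJ)/def2-SVP in the gas phase is 21.5 kcal/mol above the minimum at the reactant end of the path, with N8-C6 at 2.30 Å (bond order 0.05), O1-C6 at 1.42 Å (0.93), C7-N8 at 1.45 Å (1.00).

Next I go to the top of the profile and look at the same three bonds again. There, at 40% of that stretch the energy is 51.7 kcal/mol, with N8-C6 at 1.76 Å (bond order 0.57), O1-C6 at 1.91 Å (0.40), C7-N8 at 1.52 Å (0.85).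

Where does the saddle point lie? The transition state comes at 40% of the stretch of the path in which the bonds change. On its position: the blind forecast that the transition state would be central holds: judged by how far the bond changes have come, the transition state is central.

Then the sequence of the two bonds at N8. N8-C6 is half changed at 40% of the stretch of the path in which the bonds change, and C7-N8 is half changed at 65% of that stretch. The blind forecast that N8-C6 would change before C7-N8 along the path holds: along the path C7-N8 lags behind N8-C6. And the bond from C6 to the oxygen? Along the path C7-N8 lags behind O1-C6.

How is the path shaped? The blind forecast that the path would run in two stages does not hold: along the path the bonds change in one stage.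

What remains is the height. The path's own level yields a barrier in electronic energy above the minimum at the reactant end of the path at B3LYP-D3(BJ)/def2-SVP in the gas phase that comes to 51.7 kcal/mol. A single-point energy on the same geometries gives a barrier in electronic energy above the minimum at the reactant end of the path at ωB97M-V/def2-TZVP//B3LYP-D3(BJ)/def2-SVP in the gas phase that comes to 53.1 kcal/mol. As for the height, the blind forecast of 38.0 kcal/mol for the barrier in electronic energy above the minimum at the reactant end of the path at B3LYP-D3(BJ)/def2-SVP in the gas phase lies 13.7 kcal/mol under the calculated value.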